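What barrier do two kinds of calculation on one set of geometries give for the step `O=[CH:5][NH:4][C:7](O)=[O:6]>>[H]/[N:4]=[C:7](\O)[O:6][CH:5]=O`, where does this step stand in its class, and what is to be allowed for on a next step of that class?

In the reactant `O=[CH:5][NH:4][C:7](=[O:6])O`, N4 bears one hydrogen and stands between two carbonyl carbons: C5 is the carbon of a formyl group, with one hydrogen and one oxo oxygen, and C7 is the carbon of a carboxylic acid group, with a hydroxyl group and the oxo oxygen O6. The product is `[H]/N=C(\O)OC=O`.

A carbon-oxygen bond forms, a carbon-nitrogen bond breaks, a carbon-nitrogen single bond becomes a double bond and a carbon-oxygen double bond becomes a single bond: this pattern the step shares with the other members of its class, steps that start from one molecule, all from two public data sets, all recomputed alike. The class takes in which changing bonds share an atom and leaves out all else in a structure; in size the members go up to 10 non-hydrogen atoms.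

The reactant is a carbamic acid with a formyl group on its nitrogen. That formyl group passes from N4 to O6. C5-O6 forms as the new bond, and N4-C5 breaks. N4-C7 rises to a double bond, and C7-O6 drops to a single bond. At the transition state the reacting atoms N4, C5, O6 and C7 form a ring of four atoms. The product is a formate ester: O6 now links C5 to C7, N4 bears one hydrogen and its double bond to C7, and C7 bears N4, O6 and the hydroxyl group.

Barriers from the minimum at the reactant end of the path, in electronic energy, in the gas phase, on geometries optimised at B3LYP-D3(BJ)/def2-SVP. Between B3LYP-D3(BJ)/def2-SVP and ωB97M-V/def2-TZVP this step's barrier moves by -2.2 kcal/mol: from 49.7 kcal/mol to 47.5 kcal/mol. For that change the class's median is -1.3 kcal/mol over 122 steps computed alike; eight of ten lie between -2.6 kcal/mol and +2.0 kcal/mol; this step lies inside that span. A median move of -1.3 kcal/mol is less than the scatter around it: the allowance counts for more than the median; take the barrier at B3LYP-D3(BJ)/def2-SVP of a next step computed alike and add the median of its class; the barrier at ωB97M-V/def2-TZVP should lie within 3.3 kcal/mol of that: in the class itself that held for eight of ten or more of the steps. Left as it stands, this step's 49.7 kcal/mol at B3LYP-D3(BJ)/def2-SVP lies 2.2 kcal/mol from its barrier at ωB97M-V/def2-TZVP; once the median is added the distance is 0.9 kcal/mol (the sum: 48.4 kcal/mol): within the allowance. This step belongs to the 122 steps counted.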